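The step as drawn: `c1c2c(C3/C(=N/OC(=O)C)c4c(cccc4)N=3)[c:8]([O-:9])n(C)c2c(Cl)cc1.[CH3:3][Cl:2]>>c12c(c(C3=Nc4c(cccc4)/C3=N\OC(=O)C)[c:8]([O:9][CH3:3])n1C)cccc2Cl.[Cl-:2]`. On the left, O9 carries the negative charge and sits on C8, a ring carbon. One neighbour of C8 is the ring nitrogen with its methyl group, and the other is the ring carbon that carries the second ring system. The chlorine on the benzene ring stands on neither reacting atom. C3 of the chloromethane has three hydrogens and Cl2 and nothing else. On the right, the new bond O9-C3 has formed, C3-Cl2 is lost, and chloride stands alone.

The drawing shows a substitution of halide by an aryloxide.

How high is the barrier for this step, and how far does that figure depend on the kind of energy quoted and on where the count begins?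

Behind the coordinates and energies stands OrbMol v2, a neural network potential. Throughout, the measure is gas-phase electronic energy, from the separated molecules, unless said otherwise. The step carries a 15.9 kcal/mol barrier, in electronic energy, above the separate molecules. The path started from a single starting conformer.

The next kind of energy to try is free energy. The treatment of low modes after Grimme gives each vibration an entropy between that of a harmonic oscillator and that of a free rotor, closer to the rotor the softer the vibration, while zero-point energy and enthalpy stay harmonic. Free energy (low modes after Grimme, at 298 K and 1 atm) instead of electronic energy raises the barrier measured from the separated molecules by 12.4 kcal/mol. That leaves the step with a 28.3 kcal/mol barrier, in free energy, above the separated molecules.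

Now the zero. Does the count begin at the substrate and the chloromethane standing apart, or at the pair they form? Counting from the two partners' complex instead of the isolated molecules puts 10.7 kcal/mol on the electronic barrier. Back in electronic energy, the step has a 26.6 kcal/mol barrier, in electronic energy, above the complex of both partners. The free-energy counterpart is a 27.5 kcal/mol barrier, in free energy, above the two partners' complex. The potential imitates ωB97M-V in def2-TZVPD.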